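Start with what is drawn: `[CH:3]#[CH:8].N#CC[S:2][OH:7]>>N#CC[S@@:2]([CH:8]=[CH2:3])=[O:7]`. The left side holds two molecules. The alkyne carbons C3 and C8 each carry one hydrogen and nothing else, so neither end of the triple bond bears a substituent. The sulfur S2 carries a methylene group, and that methylene group bears the cyano group. S2 also carries O7, which holds H7. On the right, S2 is bonded to C8, the former H7 is bonded to C3, and O7 remains on S2 as the sulfoxide oxygen. Two bonds form, C3-H7 and C8-S2, and O7-H7 breaks.

As drawn, from left to right, this step is a syn addition of a sulfenic acid to an alkyne over five centres, giving the vinyl sulfoxide.

What has to be known before anyone quotes a height for this step? Which kind of energy is meant, and from which zero? How far does the number move when the kind of energy changes? Does the standard state move it as well?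

Energies are given in electronic energy at ωB97M-V/def2-TZVP//B3LYP-D3(BJ)/def2-SVP in the gas phase and a barrier is counted from the separated molecules, unless something else is named. For the saddle point of this step, the calculation finds a barrier of 16.5 kcal/mol above the separated molecules, in electronic energy at ωB97M-V/def2-TZVP//B3LYP-D3(BJ)/def2-SVP in the gas phase. What happens once zero-point energy comes in? The same saddle point then carries a barrier of 15.1 kcal/mol above the separated molecules, in electronic energy with zero-point energy at ωB97M-V/def2-TZVP//B3LYP-D3(BJ)/def2-SVP in the gas phase. And with enthalpy? The step has a barrier of 14.1 kcal/mol above the separated molecules, in enthalpy at ωB97M-V/def2-TZVP//B3LYP-D3(BJ)/def2-SVP in the gas phase. Next comes free energy, with a barrier of 25.0 kcal/mol above the separated molecules, in free energy (harmonic, 1 atm) at ωB97M-V/def2-TZVP//B3LYP-D3(BJ)/def2-SVP in the gas phase. How much hangs on the treatment of the low modes? The computed value is a barrier of 25.3 kcal/mol above the separated molecules, in free energy (low modes after Grimme, 1 atm) at ωB97M-V/def2-TZVP//B3LYP-D3(BJ)/def2-SVP in the gas phase.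

One choice remains open. A standard state is the reference pressure or concentration at which each dissolved species is taken to stand when its free energy is stated. What does that choice do to each of the two free energies? The harmonic treatment now has a barrier of 23.1 kcal/mol above the separated molecules, in free energy (harmonic, 1 M) at ωB97M-V/def2-TZVP//B3LYP-D3(BJ)/def2-SVP in the gas phase. The low-mode treatment now has a barrier of 23.4 kcal/mol above the separated molecules, in free energy (low modes after Grimme, 1 M) at ωB97M-V/def2-TZVP//B3LYP-D3(BJ)/def2-SVP in the gas phase.

Where does the step lead? The path has a -17.1 kcal/mol reaction energy between the minima at the two ends of the path, in electronic energy at B3LYP-D3(BJ)/def2-SVP in the gas phase. It also has a -22.9 kcal/mol reaction energy between the minima at the two ends of the path, in electronic energy at ωB97M-V/def2-TZVP//B3LYP-D3(BJ)/def2-SVP in the gas phase.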